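`CC[N+:7](=[CH2:1])[O-:8].CCC[C:9](C)=[CH2:6]`

Five atoms make up the ring in which the bonds change: C1, N7, O8, C9 and C6. Trust no arrow until these five are found on both sides of it. The reaction as drawn is `CC[N+:7](=[CH2:1])[O-:8].CCC[C:9](C)=[CH2:6]>>CCC[C@@:9]1(C)[O:8][N:7](CC)[CH2:1][CH2:6]1`. As drawn, from left to right, this step is a 1,3-dipolar cycloaddition of a nitrone to an alkene.

The left partner is `[CH2:1]=[N+:7]([O-:8])CC`: C1 is a methylene end, doubly bonded to N7; N7 bears the formal positive charge and an ethyl group; O8 is bonded to N7 and bears the formal negative charge. The right partner is `[CH2:6]=[C:9](C)CCC`: C6 is a methylene end, doubly bonded to C9, and C9 bears a methyl group and a propyl group. Now the product, `CCC[C@:9]1(C)[CH2:6][CH2:1][N:7](CC)[O:8]1`: O8 is bonded to N7 and C9, N7 to C1 and the ethyl group, C1 to C6, and C6 to C9. C9 carries O8, C6, the methyl group and the propyl group.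

Two bonds form, C1-C6 and O8-C9. C1-N7 drops to a single bond, and C6-C9 drops to a single bond. N7-O8 is drawn single on both sides. This path runs through an endo transition state, with the methyl group on C9 as the reference.

Words need pinning down too: by bond order is meant the Wiberg bond order in the IAO basis. For the energies, unless something else is named, barriers are counted from the complex of the two partners and given in electronic energy, in the gas phase, at B3LYP-D3(BJ)/def2-SVP.

How far apart do C1 and C6 stand on the path, and O8 and C9? In the calculation, 26% into the stretch of the path in which the bonds change, the electronic energy at B3LYP-D3(BJ)/def2-SVP in the gas phase stands at 10.9 kcal/mol above the complex of the two partners; C1-C6 is 2.48 Å long (bond order 0.14), O8-C9 is 2.39 Å long (0.12).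

Where does the transition state lie? The transition state comes at 47% of the stretch of the path in which the bonds change.

How high is it? The calculation finds a barrier of 14.6 kcal/mol at B3LYP-D3(BJ)/def2-SVP in the gas phase, in electronic energy, above the complex of the two partners. Right beside that stands a barrier of 18.3 kcal/mol at ωB97M-V/def2-TZVP//B3LYP-D3(BJ)/def2-SVP in the gas phase, in electronic energy, above the complex of the two partners.

Is that transition state early or late? Early or late is judged here by the bond orders: on average the two forming bonds have come 36% of their way at the transition state (early under 40%, late over 60%), which makes it early; the place on the way, in per cent of the stretch, is a second measure.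

And what have C1-C6 and O8-C9 become beyond the transition state? On the computed path, 97% into the stretch of the path in which the bonds change, the electronic energy at B3LYP-D3(BJ)/def2-SVP in the gas phase stands at 16.5 kcal/mol below the complex of the two partners; C1-C6 is 1.57 Å long (bond order 0.97), O8-C9 is 1.64 Å long (0.81).

Yet the path goes on beyond the point at 97% of that stretch: the energy there is still 7.9 kcal/mol above the minimum at the product end of the path. For the whole step the calculation reports a -24.4 kcal/mol reaction energy at B3LYP-D3(BJ)/def2-SVP in the gas phase, in electronic energy, between the minima at the two ends of the path.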